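Let us begin with what our forecaster could see, and what it could not. It saw the drawn structures, the bonds that change, the level and the medium. It saw no number of the calculation, so no energy and no distance. You get the same drawing: `CC[C:4]#[N+:1][CH2-:9].C[C:7](C)=[CH:8]OC(F)(F)F>>CC[C:4]1=[N:1][CH2:9][C@@H:8](OC(F)(F)F)[C:7]1(C)C`.

As drawn, from left to right, this step is a 1,3-dipolar cycloaddition of a nitrile ylide to an alkene.

Partner A is `[CH2-:9][N+:1]#[C:4]CC`, which bears N1, C4 and C9, and partner B is `C[C:7](C)=[CH:8]OC(F)(F)F`, which bears C7 and C8.

What can you read off the structures? Partner A has an ethyl group on C4, then N1, then the methylene end C9. In partner B, C7 carries two methyl groups, while C8 carries one hydrogen and an oxygen that bears a trifluoromethyl group. C4-C7 forms and C9-C8 forms, C7-C8 drops to a single bond, and N1-C4 drops from a triple to a double bond. The product on the right holds a five-membered ring with one nitrogen in it.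

What would you make of that? The forecaster reasoned that the oxygen on C8 pushed density toward C7, and it thought the trifluoromethyl group tempered that push. In the forecaster's view C4 was the electrophilic end of partner A and C9 the nucleophilic end, which is probably mistaken, since in a nitrile ylide of this kind the nucleophilic end is usually the nitrile carbon, here C4. On the forecaster's premise, pairing C4 with C7 and C9 with C8 should be the electronically matched arrangement. That match should make C4-C7 the shorter forming bond, with C9-C8 trailing it. The two methyl groups on C7 would work against this and should keep that distance somewhat longer than it would otherwise be.

And the barrier? The forecaster judged nitrile ylides very reactive dipoles, but it thought the orbital match with this partner only moderate. The methyl groups on C7 and the lost freedom of translation and rotation should add to the free-energy cost from the complex. The forecaster concluded that the transition state would lie early, since the ring closure should run strongly downhill and the forming bonds should still be long.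

Now open the calculation at the saddle point, which has a single imaginary frequency of 361i cm-1. Along the path the bonds change in one stage.

Where do the two carbon pairs stand at that point? The optimised structure has a C4-C7 distance of 2.37 Å at the transition state. The forecast of 2.30 Å for C4-C7 was 0.07 Å too short, which counts as a hit.

At the other end of the dipole you find a C9-C8 distance of 2.48 Å. The forecast of 2.42 Å for C9-C8 was 0.06 Å too short, which counts as a hit.

C4-C7 at the transition state, 2.37 Å, is shorter than C9-C8, 2.48 Å. For scale, the path closes with a C4-C7 distance of 1.54 Å at the product end of the path and a C9-C8 distance of 1.54 Å.

And the motion across the saddle? C4-C7 makes up 34% of the stretching of the two forming bonds in the imaginary mode, and C9-C8 makes up 66% of the stretching of the two forming bonds in the imaginary mode.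

Distances are one measure, and here is a second. By bond order is meant the Wiberg bond order in the IAO basis, by charge the IAO charge, at B3LYP-D3(BJ)/def2-SVP. The saddle point shows a bond order of 0.24 for C4-C7 at the transition state and a bond order of 0.24 for C9-C8. Beside these stands a bond order of 1.60 for C7-C8. C4-C7 has covered 25% of the way to its product bond order, and C9-C8 has covered 24% of the way to its product bond order. On average the two forming bonds stand at 25% of their change in bond order. At the transition state, C4-C7 and C9-C8 are about equally far along. The blind forecast that the transition state would be early holds: this is an early transition state.

Which frontier pair lies closer in energy? The gap from the HOMO of partner B to the LUMO of partner A at B3LYP-D3(BJ)/def2-SVP, 6.7 eV, is larger than the gap from the HOMO of partner A to the LUMO of partner B at B3LYP-D3(BJ)/def2-SVP, 5.5 eV.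

Which way does charge move between the partners? Partner A has given up 0.14 e of charge at the transition state, and partner B has taken up 0.14 e of charge at the transition state.

Now for the energies. Here the level is ωB97X-D/def2-TZVP//B3LYP-D3(BJ)/def2-SVP in the gas phase, energies are told in free energy (harmonic, 1 M) and a barrier is measured from the complex of the two partners, save where something else is named.

What does it cost to bend each partner into shape? Partner A needs 11.4 kcal/mol of electronic energy to distort partner A into its transition-state shape at B3LYP-D3(BJ)/def2-SVP in the gas phase. Partner B needs 8.0 kcal/mol of electronic energy to distort partner B into its transition-state shape at B3LYP-D3(BJ)/def2-SVP in the gas phase. Against that cost stands an electronic interaction energy of -13.7 kcal/mol between the two distorted partners at the transition state at B3LYP-D3(BJ)/def2-SVP in the gas phase.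

Across the whole step you have a reaction energy that comes to -60.9 kcal/mol in free energy (harmonic, 1 M) between the minima at the two ends of the path at ωB97X-D/def2-TZVP//B3LYP-D3(BJ)/def2-SVP in the gas phase.

How high is the climb from the complex? With the saddle point and the minima on both sides kept as optimised at B3LYP-D3(BJ)/def2-SVP, the barrier in free energy (harmonic, 1 M) above the complex of the two partners in the gas phase comes to 15.2 kcal/mol at B3LYP-D3(BJ)/def2-SVP, 15.4 kcal/mol at B3LYP-D3(BJ)/def2-TZVP, 13.9 kcal/mol at PBE0-D3(BJ)/def2-TZVP, 16.8 kcal/mol at ωB97X-D/def2-SVP and 17.7 kcal/mol at ωB97X-D/def2-TZVP. The blind forecast of 17.0 kcal/mol for the barrier in free energy (harmonic, 1 M) above the complex of the two partners at ωB97X-D/def2-TZVP//B3LYP-D3(BJ)/def2-SVP in the gas phase was 0.7 kcal/mol too low, which counts as a hit.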